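At the reactant end of the path, before any bond has started to change, there is one molecule, the beta-lactone `C[C@:4]1(c2ccc([N+](=O)[O-])cc2)[CH2:2][C:3](=O)[O:8]1`. The step as a whole is drawn as `C[C@:4]1(c2ccc([N+](=O)[O-])cc2)[CH2:2][C:3](=O)[O:8]1>>C[C:4](c1ccc([N+](=O)[O-])cc1)=[CH2:2].O=[C:3]=[O:8]`. The step drawn here, read from left to right, is a loss of carbon dioxide from a beta-lactone ([2+2] cycloreversion to an alkene).

The reactant has a ring of four members, three carbons and one oxygen. Going round it, C4 is joined to C2, C2 to C3, C3 to O8, and O8 back to C4. C4 carries no hydrogen. Outside the ring it bears two groups: a methyl group and an aryl group, a benzene ring joined directly to C4 with a nitro group at the para position. C4 is also the one stereocentre of the molecule. C2 is a methylene carbon, with two hydrogens and no other group. C3 is the carbonyl carbon of the lactone and carries a doubly bonded oxygen outside the ring. O8 is the ring oxygen of the ester link, and its only neighbours are C3 and C4.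

Two bonds break in this step: C2-C3, between the methylene carbon and the carbonyl carbon, and C4-O8, between the substituted carbon and the ring oxygen. These two bonds lie opposite each other in the ring, so their breaking divides its atoms into two pairs, C2 with C4 and C3 with O8. Each pair is already bonded in the reactant. C2-C4 rises to a double bond, and O8-C3 rises to a double bond. C3 ends up with two doubly bonded oxygens, O8 and the former carbonyl oxygen. C4 keeps its methyl and aryl groups, and it is no longer a stereocentre, being now a carbon of the double bond. C2 keeps its two hydrogens and becomes the terminal methylene end of that double bond. No hydrogen moves anywhere in the step. The nitro group is the same on both sides of the arrow, and it holds the only formal charges in the drawn structures. On the right of the arrow stand two molecules, the alkene `C=C(C)c1ccc([N+](=O)[O-])cc1` and carbon dioxide `O=C=O`.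

A bond's progress is the share made of its change in Wiberg bond order from end to end of the path; the energies, electronic, in the gas phase, at B3LYP-D3(BJ)/def2-SVP, count from the minimum at the reactant end of the path. This step's barrier is 33.7 kcal/mol and its reaction energy -14.7 kcal/mol. At the saddle point C2-C3 measures 1.74 Å (bond order 0.61) and C4-O8 measures 2.21 Å (bond order 0.16). 58%: so far, on the mean, the two breaking bonds have come at the saddle point; over 142 steps of the class, computed alike, the median is 59%, and the middle eight tenths run from 57% to 60%: this step lies at the lower edge of that span, within a point of its end. These steps split at their median reaction energy, -14.7 kcal/mol: the more downhill half has its saddle points at a median of 59%, the other half at 59%: within a point of each other: in this class the two halves do not part; this step is of the more downhill half. Three classes, computed alike and ordered by their median reaction energies, each with that median and, behind it, the median of how far the bonds have come at its saddle points: 120 steps of the kind an epoxidation of an alkene by a peracid (the Prilezhaev reaction): -52.6 kcal/mol, 28%; this step's own class, 142 steps: -14.7 kcal/mol, 59%; 284 steps of the kind a four-electron ring opening of a 1-azetine: -6.2 kcal/mol, 46%. In 0 of every 100 steps of this step's class the bond that stands in C2-C3's place is further along at the saddle point than the one in C4-O8's, in 98 the other way round; in 2 the two are level or no call can be made; in this step C4-O8 is the further along. In this step's class the bonds have come within 2 points of the class's median in eight of ten or more of the steps: so much to allow for on a next step of the class.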